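Two bonds have to change in `CC(=O)O[C:7]1=[CH:5]CCC[C@@H:3]1[N:4]=[N+:2]=[N-:6]>>CC(=O)O[C:7]1=[CH:3]CCC[C@H:5]1[N:6]=[N+:2]=[N-:4]`: N6-C5 forms and N4-C3 breaks. I read the ring now. It is a six-membered carbon ring, and C3, C5 and C7 all belong to it. C7 bears the acetoxy group on both sides. On the left, C3 holds the azide through N4. On the right, C5 holds it through N6. N2 is the middle nitrogen on both sides. In the ring, C7-C5 drops to a single bond, and C3-C7 rises to a double bond. As drawn, from left to right, this step is a [3,3]-sigmatropic shift of an allylic azide (Winstein rearrangement). The two sides of this step are mirror images of one molecule, which a drawing without stereo marks does not show: the step is degenerate.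

I have the structures, and I turn to the calculation. The saddle point and the minima on both sides were optimised at B3LYP-D3(BJ)/def2-SVP in the gas phase. Every other level is a single point on those geometries. How high is the barrier at the geometry's own level? What does each other level do to it? And what separates the two ends of the step? Energies are given in electronic energy at B3LYP-D3(BJ)/def2-SVP in the gas phase, unless something else is named, and a barrier is counted from the reactant at its lowest located minimum.

I take the shifts now, one level at a time. The opening level keeps the basis set of the geometry's own level. In electronic energy in the gas phase, the change from B3LYP-D3(BJ)/def2-SVP to B3LYP/def2-SVP//B3LYP-D3(BJ)/def2-SVP raises the barrier, counted from the reactant at its lowest located minimum, by 2.2 kcal/mol. My next level has a new name on both sides of the slash. In electronic energy in the gas phase, the change from B3LYP-D3(BJ)/def2-SVP to M06-2X/6-311+G(d,p)//B3LYP-D3(BJ)/def2-SVP raises the barrier, counted from the reactant at its lowest located minimum, by 2.3 kcal/mol. Now I stay with one functional for three levels, one basis set after another. I open with ωB97X-D/def2-SVP. In electronic energy in the gas phase, the change from B3LYP-D3(BJ)/def2-SVP to ωB97X-D/def2-SVP//B3LYP-D3(BJ)/def2-SVP raises the barrier, counted from the reactant at its lowest located minimum, by 6.4 kcal/mol. Then I go to ωB97X-D/6-311+G(d,p). In electronic energy in the gas phase, the change from B3LYP-D3(BJ)/def2-SVP to ωB97X-D/6-311+G(d,p)//B3LYP-D3(BJ)/def2-SVP raises the barrier, counted from the reactant at its lowest located minimum, by 3.3 kcal/mol. I close with ωB97X-D/def2-TZVP. In electronic energy in the gas phase, the change from B3LYP-D3(BJ)/def2-SVP to ωB97X-D/def2-TZVP//B3LYP-D3(BJ)/def2-SVP raises the barrier, counted from the reactant at its lowest located minimum, by 3.9 kcal/mol.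

Now the barriers themselves, in the same order. I begin where the geometry was found, and the calculation has a barrier of 26.4 kcal/mol in electronic energy above the reactant at its lowest located minimum at B3LYP-D3(BJ)/def2-SVP in the gas phase. Next I write down a barrier of 28.6 kcal/mol in electronic energy above the reactant at its lowest located minimum at B3LYP/def2-SVP//B3LYP-D3(BJ)/def2-SVP in the gas phase. Then comes a barrier of 28.7 kcal/mol in electronic energy above the reactant at its lowest located minimum at M06-2X/6-311+G(d,p)//B3LYP-D3(BJ)/def2-SVP in the gas phase. The three remaining levels open with a barrier of 32.8 kcal/mol in electronic energy above the reactant at its lowest located minimum at ωB97X-D/def2-SVP//B3LYP-D3(BJ)/def2-SVP in the gas phase. After it I note a barrier of 29.7 kcal/mol in electronic energy above the reactant at its lowest located minimum at ωB97X-D/6-311+G(d,p)//B3LYP-D3(BJ)/def2-SVP in the gas phase. The series closes with a barrier of 30.3 kcal/mol in electronic energy above the reactant at its lowest located minimum at ωB97X-D/def2-TZVP//B3LYP-D3(BJ)/def2-SVP in the gas phase.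

Now the reaction energies, at three of these levels. For the step as drawn, the calculation has a reaction energy in electronic energy between the separate, relaxed molecules of the two sides at B3LYP-D3(BJ)/def2-SVP in the gas phase that comes to 0.0 kcal/mol. Beside it I set a reaction energy in electronic energy between the separate, relaxed molecules of the two sides at M06-2X/6-311+G(d,p)//B3LYP-D3(BJ)/def2-SVP in the gas phase that comes to 0.0 kcal/mol. My closing entry is a reaction energy in electronic energy between the separate, relaxed molecules of the two sides at ωB97X-D/def2-TZVP//B3LYP-D3(BJ)/def2-SVP in the gas phase that comes to 0.0 kcal/mol.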